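`CC(C)[C@H:4]([O:5][CH:9]=[CH2:1])[CH:6]=[CH2:7]`

Six atoms carry every change of this step: C1, C9, O5, C4, C6 and C7, which at the saddle point form a ring of six atoms in a chair shape. In the reactant `CC(C)[C@H:4]([O:5][CH:9]=[CH2:1])[CH:6]=[CH2:7]` these atoms make an open chain. O5 links the vinyl group C9, C1 to the carbon C4, which also bears an isopropyl group and the second vinyl group C6, C7. The two methylene ends, C1 and C7, are the ends of that chain. In the product `CC(C)/[CH:4]=[CH:6]/[CH2:7][CH2:1][CH:9]=[O:5]` they are joined. C1-C7 forms and O5-C4 breaks. C9-O5 rises to a double bond, that of an aldehyde, and C4-C6 rises to a double bond inside the carbon chain. C1-C9 drops to a single bond, and C6-C7 drops to a single bond as well. One bond forms, one breaks, and four change their order in the same step.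

The saddle point and the minima on both sides were optimised at B3LYP-D3(BJ)/def2-SVP in the gas phase; every other level enters as a single point on those geometries. How high is the barrier at the geometry's own level? What do the two other levels make of the same saddle point? By how much does each differ from the first?

A convention for the energies comes first: unless something else is named, an energy here is an electronic energy at B3LYP-D3(BJ)/def2-SVP in the gas phase, and a barrier is counted from the reactant at its lowest located minimum. For the barrier of the rearrangement, on the geometries optimised at B3LYP-D3(BJ)/def2-SVP, the saddle point's and those of the minima on both sides, the barrier in electronic energy above the reactant at its lowest located minimum in the gas phase comes to 25.7 kcal/mol at B3LYP-D3(BJ)/def2-SVP, 33.8 kcal/mol at M06-2X/def2-SVP and 28.5 kcal/mol at PBE0-D3(BJ)/def2-SVP.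

The reaction energies form a separate set. The geometry's own level yields a -16.9 kcal/mol reaction energy in electronic energy between the separate, relaxed molecules of the two sides at B3LYP-D3(BJ)/def2-SVP in the gas phase. The next level in the series has a -14.7 kcal/mol reaction energy in electronic energy between the separate, relaxed molecules of the two sides at M06-2X/def2-SVP//B3LYP-D3(BJ)/def2-SVP in the gas phase. The third level returns a -18.5 kcal/mol reaction energy in electronic energy between the separate, relaxed molecules of the two sides at PBE0-D3(BJ)/def2-SVP//B3LYP-D3(BJ)/def2-SVP in the gas phase.

There remain the shifts of the barrier against the geometry's own level, taken in the same order of levels. In electronic energy in the gas phase, the change from B3LYP-D3(BJ)/def2-SVP to M06-2X/def2-SVP//B3LYP-D3(BJ)/def2-SVP raises the barrier, counted from the reactant at its lowest located minimum, by 8.1 kcal/mol. In electronic energy in the gas phase, the change from B3LYP-D3(BJ)/def2-SVP to PBE0-D3(BJ)/def2-SVP//B3LYP-D3(BJ)/def2-SVP raises the barrier, counted from the reactant at its lowest located minimum, by 2.8 kcal/mol.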